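Bonds to make and break, straight from `C/[N+:3]([CH2-:1])=[CH:5]/C#N.O=[N+]([O-])[CH:7]=[CH2:6]>>C[N:3]1[CH2:1][C@H:7]([N+](=O)[O-])[CH2:6][C@@H:5]1C#N`: C5-C6 and C1-C7 form, and no drawn pair of atoms loses its bond outright.

The step drawn here, read from left to right, is a 1,3-dipolar cycloaddition of an azomethine ylide to an alkene.

Left-hand molecule, the ylide: a three-atom chain of C1, N3 and C5. C1 is a methylene end with the formal negative charge. N3 has the formal positive charge and a methyl group, and it is drawn doubly bonded to C5. C5 has one hydrogen and a cyano group. The other molecule is nitroethene: C6 is its methylene end, C7 has one hydrogen and the nitro group, and C6-C7 is the double bond.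

Right-hand side, one molecule, a pyrrolidine: a five-membered ring of one nitrogen and four carbons. C6-C7 drops to a single bond there. N3 is a neutral amine nitrogen with three single bonds, to the methyl group, C1 and C5. C5-C6 joins the cyano-bearing carbon of the ylide to the methylene end of the alkene. C1-C7 joins the ylide's methylene end to the nitro-bearing carbon. C6 lies between C5 and C7 in the ring, and these two outer carbons are drawn as stereocentres.

The comparison is of electronic energies in the gas phase; each reaction energy is taken between the separate, relaxed molecules of the two sides; one set of geometries, optimised at B3LYP-D3(BJ)/def2-SVP, serves both levels.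

At B3LYP/def2-SVP this step's reaction energy is -51.7 kcal/mol; at B3LYP-D3(BJ)/def2-SVP it is -59.0 kcal/mol, a shift of -7.3 kcal/mol.

Over 449 counted steps of this class, the shift has a median of -8.0 kcal/mol, eight of ten from -9.3 kcal/mol to -6.5 kcal/mol; among those counted, this step lies inside that span.

On a further step of the class, the class's rule gives its reaction energy at B3LYP-D3(BJ)/def2-SVP as the one at B3LYP/def2-SVP less 8.0 kcal/mol, with a margin of 1.5 kcal/mol (how far the span above reaches from its median); that margin is on the change of level alone.

Applied to this step, the rule turns -51.7 kcal/mol into -59.7 kcal/mol (less 8.0 kcal/mol); the value computed at B3LYP-D3(BJ)/def2-SVP is -59.0 kcal/mol; 0.7 kcal/mol apart, inside the margin.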